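Start with the groups on the reacting atoms, as drawn: `N#Cc1ccc([C@H:7]([CH:9]=[CH2:5])[O:4][C:1](C(Cl)(Cl)Cl)=[NH:2])cc1>>N#Cc1ccc(/[CH:7]=[CH:9]\[CH2:5][NH:2][C:1](C(Cl)(Cl)Cl)=[O:4])cc1`. The step drawn here, read from left to right, is a [3,3]-sigmatropic rearrangement of an allylic imidate to an amide (the Overman type). In the reactant, C7 is a stereocentre carrying one hydrogen, O4, the vinyl group made up of C9 and C5, and a benzene ring with a cyano group at the opposite ring position. O4 links C7 to C1, the imidate carbon, which bears a trichloromethyl group and is double-bonded to N2. N2 carries one hydrogen. C5 is the methylene end of the vinyl group. The product is a trichloroacetamide: C1 is the carbonyl carbon, N2 is the amide nitrogen, and C5 is a methylene group on N2. One bond forms and one breaks: N2-C5 forms, joining the nitrogen to the methylene end, and O4-C7 breaks, parting the oxygen from the carbon that bears the aryl ring. C1-O4 rises to a double bond and N2-C1 drops to a single bond, which turns the imidate unit into the amide. C7-C9 rises to a double bond and C9-C5 drops to a single bond, which puts the alkene between C7 and C9. The stereocentre at C7 is gone in the product, and the alkene is drawn cis, with the aryl ring on C7 and C5 on C9 on the same side. At the saddle point the reacting atoms form a ring of six atoms, a chair. Every barrier is taken from the reactant at its lowest located minimum; every structure stays as optimised in the gas phase; a solvent model changes the energy alone; the barriers told here are electronic energies, all at B3LYP-D3(BJ)/def2-SVP. This step's barrier stands at 27.7 kcal/mol in the gas phase and at 26.9 kcal/mol in a conductor-like polarizable continuum model of toluene: a change of -0.8 kcal/mol. Among the steps counted for the class, 395 in all, the barrier shifts by a median of -1.0 kcal/mol, in eight of ten steps by -1.7 kcal/mol to -0.2 kcal/mol; this step belongs to those counted and lies within that span. For a further step that belongs to this class, to get the barrier in the conductor-like model of toluene, take 1.0 kcal/mol off the one in the gas phase; the margin that goes with the estimate is 0.8 kcal/mol, the farthest that the span runs from its median; the margin speaks of the shift alone and leaves open whether the continuum model is right; with 0.8 kcal/mol of margin on 1.0 kcal/mol, eight cases of ten share the sign of the shift, while its size runs from -1.7 kcal/mol to -0.2 kcal/mol. This step's barrier by the rule is 27.7 kcal/mol less 1.0 kcal/mol, which is 26.7 kcal/mol, beside 26.9 kcal/mol computed in the conductor-like model of toluene, so that 0.2 kcal/mol lies between the two, inside the margin; without the 1.0 kcal/mol of the rule the gap is 0.8 kcal/mol. On the same geometries the more reliable ωB97M-V/def2-TZVP gives this step a gas-phase barrier of 36.0 kcal/mol.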